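In `C[Si-:2](C)[S@H+:8]CCc1ccc(Br)cc1>>C[SiH:2](C)[S:8]CCc1ccc(Br)cc1`, the bond to be made is Si2-H8 and the bond to be broken is S8-H8. The step drawn here, read from left to right, is a shift of a hydrogen from sulfur to silicon in the Lewis adduct of a silylene with a single thiol molecule, the second half of the insertion into the S-H bond, computed in the gas phase. In the reactant, Si2 bears two methyl groups and S8, and it carries a negative formal charge. S8 carries a positive formal charge and has three bonds: to Si2, to H8 and to a methylene carbon. That methylene carbon starts a two-carbon chain ending at a benzene ring, with a bromine atom on the ring carbon para to the chain. The two formal charges cancel, and the molecule is neutral overall. S8 is drawn with a defined configuration in the reactant. In the product, Si2 has four bonds: to the two methyl carbons, to S8 and to the former H8. S8 has two bonds, to Si2 and to the methylene carbon. Neither atom carries a formal charge in this structure. Reactant and product are isomers.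

One level serves throughout, B3LYP-D3(BJ)/def2-SVP, and the energies are electronic; the geometries are those optimised in the gas phase, and a solvent model enters by single-point energies on them; as its zero a barrier has the reactant at its lowest located minimum. This step's barrier stands at 9.2 kcal/mol in the gas phase and at 11.4 kcal/mol in a conductor-like polarizable continuum model of acetonitrile: a change of +2.2 kcal/mol. Looking at all 141 counted steps of this class, this change of medium moves the barrier by +3.7 kcal/mol in the median; +2.8 kcal/mol to +4.6 kcal/mol covers eight of ten steps; this step is one of the counted; it lies below that span. As for a further step of this class, to get the barrier in the conductor-like model of acetonitrile, add 3.7 kcal/mol to the one in the gas phase, the margin being 0.9 kcal/mol, the span's greatest distance from the median; the margin tells how well the one medium's barrier can stand in for the other's, nothing on the continuum model's accuracy. Taking this step as the case, 9.2 kcal/mol plus 3.7 kcal/mol is 12.9 kcal/mol, beside 11.4 kcal/mol computed in the conductor-like model of acetonitrile, a distance of 1.5 kcal/mol, outside the margin; with nothing added the gap would be 2.2 kcal/mol.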